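Which bonds change in the step `C1(=O)c2c(-c3cc(Cl)c(Cl)cc3)n(nc2CCC1)-c1ccc(c([c:5]1)OC[CH:6]=[CH2:8])OC>>c1cc(-c2c3C(=O)CCCc3nn2-c2[c:5]3[CH2:8][CH:6]COc3c(OC)cc2)cc(c1Cl)Cl`, what do they look like at the saddle point, and what is the barrier?

C8-C5 has to form, and C8-C6 turns into a single bond; no bond breaks as drawn. The reaction is a six-membered ring closure by an aryl radical onto an allyl group. Now the groups around the reacting atoms. C5 is a carbon of the benzene ring, drawn with neither hydrogen nor substituent. One neighbour of C5 carries the ether oxygen of the allyl group. The other neighbour carries a nitrogen of the fused ring system that also holds the ketone and the dichlorophenyl group. C8 is the terminal methylene of the allyl group, and C6 is its inner carbon. In the product, C6 is drawn with one hydrogen and an open valence.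

How long is the new bond at the transition state, and what has happened to C8-C6 there? The allyl double bond shows C8-C6 of length 1.32 Å at the start of the path. The computation gives C8-C5 measuring 2.34 Å at the saddle point and a C8-C6 distance of 1.34 Å in the transition state. The new ring shows C8-C5 measuring 1.51 Å in the path's last minimum and a C8-C6 distance of 1.49 Å at the product end.

Now the energies: values are gas-phase free energy (low modes after Grimme, 298 K, 1 atm), measured from the starting minimum. Behind the coordinates and energies stands OrbMol v2, which is a neural network potential. How large is the barrier? This step has a barrier of 6.4 kcal/mol. And where does the step finish? The computation finds a reaction energy of -36.0 kcal/mol, between the path's two minima. The barrier is that of a single initial conformer. The potential imitates ωB97M-V/def2-TZVPD.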